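In the reactant `[H]/N=[C:3]([O:5]C)\[C:9](C)=[CH:2]/C` the carbon C3 carries three things: the imine nitrogen with its hydrogen, the oxygen O5 of a methoxy group, and the carbon C9. C9 bears a methyl group and is drawn with a double bond to C2, and C2 in turn holds a methyl group and a hydrogen. The three carbons C3, C9 and C2 form a chain, with O5 attached at one terminus. In the product `C[O:5][CH:2](C)[C:9](C)=[C:3]=N` the methoxy group stands on the other terminus. The bond C2-O5 forms and the bond C3-O5 breaks. C9-C2 drops to a single bond, and C3-C9 rises to a double bond, so C3 ends up with a double bond on each side, one to nitrogen and one to C9. With labels the step reads `[H]/N=[C:3]([O:5]C)\[C:9](C)=[CH:2]/C>>C[O:5][CH:2](C)[C:9](C)=[C:3]=N`. The reacting atoms O5, C3, C9 and C2 close a ring of four atoms at the transition state.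

From the structures alone, a forecaster reasoned as follows. The forecaster argued that both bond changes involve the same oxygen, so the passage should run in one continuous stage over one transition state. It reasoned that the product, a cumulated system in place of a conjugated one, should lie above the reactant, so the transition state should be late. The forecaster thought that a shift through so small a ring should cost a high barrier. It expected C3-O5 to stretch before C2-O5 contracts, since the loosening of the leaving bond was thought to create a cation-like carbon skeleton that would then capture the oxygen.

To follow the path, two conventions are needed. For the energies, unless something else is named, an energy here is an electronic energy at B3LYP-D3(BJ)/def2-SVP in the gas phase, and a barrier is counted from the minimum at the reactant end of the path. For the bonds, the bond orders are of Wiberg's kind, in the IAO basis.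

What to look at on the way up is the position of O5 between its two carbon partners. 26% into the stretch of the path in which the bonds change, the electronic energy at B3LYP-D3(BJ)/def2-SVP in the gas phase stands at 61.3 kcal/mol above the minimum at the reactant end of the path; C2-O5 is 1.99 Å long (bond order 0.22), C3-O5 is 1.46 Å long (0.87). Beyond this point lies the top of the profile, and the calculation gives a barrier in electronic energy above the minimum at the reactant end of the path at B3LYP-D3(BJ)/def2-SVP in the gas phase that comes to 70.5 kcal/mol. A single-point energy on the same geometries yields a barrier in electronic energy above the minimum at the reactant end of the path at ωB97M-V/def2-TZVP//B3LYP-D3(BJ)/def2-SVP in the gas phase that comes to 71.0 kcal/mol. On the height of the climb, the blind forecast of 40.0 kcal/mol for the barrier in electronic energy above the minimum at the reactant end of the path at B3LYP-D3(BJ)/def2-SVP in the gas phase lies 30.5 kcal/mol under the calculated value.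

Where on the path does this summit stand? The transition state comes at 43% of the stretch of the path in which the bonds change. Regarding its place, the blind forecast that the transition state would be late does not hold: judged by how far the bond changes have come, the transition state is central.

How do the two bonds to oxygen share the stretch? C2-O5 is half changed at 40% of the stretch of the path in which the bonds change, and C3-O5 is half changed at 61% of that stretch. As to the sequence, the blind forecast that C3-O5 would change before C2-O5 along the path has the numbers leaning against it: they put C2-O5 ahead, though not by enough on every measure for a firm call. The forecast that the path would run in one stage holds: along the path the bonds change in one stage.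

The remaining thing to inspect is the product end of the stretch, where the methoxy group sits at its new carbon and the old contact to C3 can be checked. 99% into the stretch of the path in which the bonds change, the electronic energy at B3LYP-D3(BJ)/def2-SVP in the gas phase stands at 43.0 kcal/mol above the minimum at the reactant end of the path; C2-O5 is 1.44 Å long (bond order 0.91), C3-O5 is 2.16 Å long (0.07).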